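`C[C@:9](c1cccc(C#N)c1)([CH2:5][CH:2]=[CH2:3])[CH:1]=[CH2:7]`

If one saddle point can be quoted with several different numbers, which of them is the barrier of this step?

Begin with the ring in which the bonds change, six atoms in the order C3, C2, C5, C9, C1, C7, as the labels show in `C[C@:9](c1cccc(C#N)c1)([CH2:5][CH:2]=[CH2:3])[CH:1]=[CH2:7]>>C/[C:9](c1cccc(C#N)c1)=[CH:1]\[CH2:7][CH2:3][CH:2]=[CH2:5]`. In the reactant, C3 is double-bonded to C2 and C7 to C1, while a chain of single bonds runs C2-C5, C5-C9 and C9-C1. C9 also carries a methyl group and a benzene ring with a cyano group on it. Going across to the product, C3-C7 forms and C5-C9 breaks. C3-C2 drops to a single bond and C1-C7 drops to a single bond; C2-C5 rises to a double bond and C9-C1 rises to a double bond. As drawn, from left to right, this step is a Cope rearrangement. The calculation finds a boat at the saddle point: the six reacting atoms lie roughly as in the boat form of cyclohexane, and not as in its chair form.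

So how high does that saddle point stand? In which kind of energy, counted from which minimum, at which level, in which medium? And what becomes of the number when the structures stay as they are and only the energy method changes?

Let us fix the terms: here the level is ωB97M-V/def2-TZVP//B3LYP-D3(BJ)/def2-SVP in the gas phase, energies are told in electronic energy and a barrier is measured from the reactant at its lowest located minimum, save where something else is named. On those terms, the calculation arrives at a barrier that comes to 44.9 kcal/mol in electronic energy above the reactant at its lowest located minimum at ωB97M-V/def2-TZVP//B3LYP-D3(BJ)/def2-SVP in the gas phase.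

Now keep the geometries and change the method. Keeping the structures of the saddle point and of the minima on both sides as B3LYP-D3(BJ)/def2-SVP gave them, the barrier in electronic energy above the reactant at its lowest located minimum in the gas phase is 35.1 kcal/mol at B3LYP-D3(BJ)/def2-SVP, 42.5 kcal/mol at M06-2X/6-311+G(d,p), 44.5 kcal/mol at ωB97X-D/6-311+G(d,p), 44.1 kcal/mol at ωB97X-D/def2-TZVP and 44.9 kcal/mol at ωB97M-V/def2-TZVP. The same comparison can be put as shifts, one level at a time. Set against B3LYP-D3(BJ)/def2-SVP, M06-2X/6-311+G(d,p)//B3LYP-D3(BJ)/def2-SVP raises the barrier, counted from the reactant at its lowest located minimum, by 7.4 kcal/mol; both barriers are in electronic energy in the gas phase. Next, set against B3LYP-D3(BJ)/def2-SVP, ωB97X-D/6-311+G(d,p)//B3LYP-D3(BJ)/def2-SVP raises the barrier, counted from the reactant at its lowest located minimum, by 9.4 kcal/mol; both barriers are in electronic energy in the gas phase. Then, set against B3LYP-D3(BJ)/def2-SVP, ωB97X-D/def2-TZVP//B3LYP-D3(BJ)/def2-SVP raises the barrier, counted from the reactant at its lowest located minimum, by 9.0 kcal/mol; both barriers are in electronic energy in the gas phase.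

Where does the step lead from there? The step ends with a -6.3 kcal/mol reaction energy in electronic energy between the minima at the two ends of the path at B3LYP-D3(BJ)/def2-SVP in the gas phase. The calculation also gives a -3.8 kcal/mol reaction energy in electronic energy between the minima at the two ends of the path at ωB97M-V/def2-TZVP//B3LYP-D3(BJ)/def2-SVP in the gas phase.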